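`O=[C:2]([N:9]=[N+:7]=[N-:6])[CH2:5]COc1ccccc1>>[N:6]#[N:7].O=[C:2]=[N:9][CH2:5]COc1ccccc1`

`O=[C:2]([N:9]=[N+:7]=[N-:6])[CH2:5]CCc1ccccc1>>[N:6]#[N:7].O=[C:2]=[N:9][CH2:5]CCc1ccccc1`

Taken from left to right as drawn, the one reaction is a Curtius rearrangement and so is the other.

The phenoxy member and the benzyl member share one reacting unit, the acyl azide. On the left-hand side of each stands a single molecule, in which the carbonyl carbon C2 carries the azide chain N9, N7, N6 and the methylene carbon C5. On the right-hand side of each stand two molecules: dinitrogen, made up of N6 and N7, and an isocyanate, in which N9 lies between C2 and C5. The bond changes are the same in both reactions. C5-N9 forms, a bond the left-hand side lacks. C5-C2 breaks, and N9-N7 breaks. C2-N9 rises to a double bond, and N7-N6 rises to a triple bond. The changed group stands at the end of the chain: the phenoxy group in the phenoxy member, where an oxygen atom joins the benzene ring to the chain, and the benzyl group in the benzyl member, where a methylene carbon makes that link. This group sits on the methylene carbon attached to C5, so it is on no atom whose bonds change and next to none: one carbon stands between it and C5. It keeps that place on both sides.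

Structures are not part of the comparison: reactants and products are those of B3LYP-D3(BJ)/def2-SVP, and so are the harmonic frequencies; a reaction energy is, for both members, the difference between the separate, relaxed molecules of the two sides, left-hand side subtracted from right-hand side; neither the level nor the medium changes: each number is a reaction energy at B3LYP-D3(BJ)/def2-SVP in the gas phase; which member has the lower, that is the more negative, reaction energy is said only for differences above 1.0 kcal/mol; a molecule's zero-point-corrected energy takes in, beside the electronic energy, the energy that its harmonic vibrations keep at absolute zero.

The reaction energies in electronic energy are -45.3 kcal/mol (the phenoxy member) and -43.3 kcal/mol (the benzyl member): a difference of 2.0 kcal/mol, and the phenoxy member lies lower.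

In the zero-point-corrected energy the reaction energy of the phenoxy member is -47.7 kcal/mol and that of the benzyl member -45.6 kcal/mol; the two differ by 2.1 kcal/mol, with the phenoxy member the lower.

The difference, the benzyl member's reaction energy less the phenoxy member's, is itself a reaction energy: that of a formal exchange, the benzyl member's reaction run forwards and the phenoxy member's run backwards.

On going from electronic energy to the zero-point-corrected energy the reaction energy of the phenoxy member shifts by -2.4 kcal/mol, the one of the benzyl member by -2.3 kcal/mol; the difference was +2.0 kcal/mol and becomes +2.1 kcal/mol: a change of 0.1 kcal/mol.

Within the class (297 counted pairs from 203 reactions), signs aside, the median is 2.6 kcal/mol for a reaction energy's shift and 0.1 kcal/mol for a difference's change, and 0.2 kcal/mol bounds the change in eight pairs out of ten; of 148 pairs with a lower member in electronic energy, that member is still the lower in the zero-point-corrected energy in 138, the other one in none, and the call is too close in 10; that count includes this pair.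

In the case of one more pair from this class, carry the difference in electronic energy over unchanged; eight times out of ten the difference in the zero-point-corrected energy lies within 0.2 kcal/mol of that; of the 148 ranked pairs the ranking survives in 138; single reaction energies are shifted at least twice as much, 2.6 kcal/mol against 0.1 kcal/mol in the median; the 0.2 kcal/mol reflects how the differences scatter, not how accurate the harmonic treatment is.

This pair: a change of 0.1 kcal/mol in the difference, within the 0.2 kcal/mol that covers eight pairs in ten; in electronic energy as in the zero-point-corrected energy, the lower reaction energy belongs to the phenoxy member.

How often such an estimate holds was counted on some computed cases of the class; for further cases it may hold less often.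

B3LYP-D3(BJ)/def2-SVP puts the electronic reaction energies too high: on the same geometries ωB97M-V/def2-TZVP gives -54.4 kcal/mol for the phenoxy member and -52.6 kcal/mol for the benzyl member.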